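The forecaster had the drawn structures, the list of bonds that change, the level of theory and the medium, and no number from the calculation. The starting material is `[H]/N=C(\C)C(=C)C(N)O`, labelled `[H]/N=C(\C)[C:6](=[CH2:4])[CH:8](N)[OH:2]`. C8 carries an amino group and the hydroxyl oxygen O2. C6 carries the imine carbon and is drawn with a double bond to the methylene carbon C4. The product is `[H]/N=C(\C)[C:6]1([OH:2])[CH2:4][CH:8]1N`, a three-membered carbon ring of C6, C4 and C8 with the hydroxyl group now on C6. Reading one drawing against the other, C8-O2 breaks, C6-O2 forms, C8-C4 forms, and C6-C4 drops to a single bond.

The forecaster reasoned that the amino group on C8 would help to push the hydroxyl group off as O2 pulled away. It reasoned that the transition state would carry separated charge and that bringing all the reacting centres into contact at once would be awkward. The forecaster argued that such a forced rearrangement with a partly ionic cleavage should cost a good deal of energy in a medium that offers no help. The forecaster judged the conversion of alkene and alcohol into a small ring to be energetically unfavourable, and it thought that the old carbon-oxygen bond would therefore be clearly stretched at the top. The new carbon-carbon contact was expected to be somewhat longer than the breaking carbon-oxygen one. The forecaster concluded that the transition state would be central.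

Now to the optimised saddle point, where the reacting atoms form a ring of four atoms. The leaving oxygen starts with C8-O2 measuring 1.43 Å at the reactant end of the path, and the saddle point shows C8-O2 measuring 2.29 Å at the transition state. The forecast of 2.00 Å for C8-O2 was 0.29 Å too short. The ring-closing contact appears as C8-C4 measuring 2.40 Å, on its way to C8-C4 measuring 1.49 Å at the product end of the path. On this distance, the blind forecast of 2.10 Å for C8-C4 at the transition state was 0.30 Å too short. The third bond, the one that takes up the oxygen, is found as C6-O2 measuring 1.70 Å.

How far has each bond come at that point? A convention is needed here: by bond order is meant the Wiberg bond order in the IAO basis, by charge the IAO charge, at B3LYP-D3(BJ)/def2-SVP. By that measure C8-O2 has covered 85% of the way to its product bond order at the transition state, while C6-O2 has covered 52% of the way to its product bond order and C8-C4 has covered 16% of the way to its product bond order. Averaged over these bonds, the three forming and breaking bonds have made 51% of their change in bond order on average. As to where the saddle point lies along the path, the blind forecast that the transition state would be central holds: this is a central transition state.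

That leaves the height of the climb. For what comes next, energies are given in electronic energy at ωB97M-V/def2-TZVP//B3LYP-D3(BJ)/def2-SVP in the gas phase, unless something else is named, and a barrier is counted from the minimum at the reactant end of the path. The other two functionals were tried on the same geometries: one returns a barrier in electronic energy above the minimum at the reactant end of the path at B3LYP-D3(BJ)/def2-SVP in the gas phase that comes to 60.8 kcal/mol. The second returns a barrier in electronic energy above the minimum at the reactant end of the path at M06-2X/def2-TZVP//B3LYP-D3(BJ)/def2-SVP in the gas phase that comes to 66.1 kcal/mol. The reference method yields a barrier in electronic energy above the minimum at the reactant end of the path at ωB97M-V/def2-TZVP//B3LYP-D3(BJ)/def2-SVP in the gas phase that comes to 63.4 kcal/mol. The blind forecast of 48.0 kcal/mol for the barrier in electronic energy above the minimum at the reactant end of the path at ωB97M-V/def2-TZVP//B3LYP-D3(BJ)/def2-SVP in the gas phase was 15.4 kcal/mol too low.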